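`O=c1o[cH:9][cH:5][cH:7][c:6]1F.O=[N+]([O-])c1ccc([C:1]#[CH:2])cc1>>O=C1O[C@@H:9]2[CH:5]=[CH:7][C@@:6]1(F)[C:1](c1ccc([N+](=O)[O-])cc1)=[CH:2]2`

`O=c1o[cH:9][cH:5][cH:7][c:6]1F.CC(C)(C)[C:1]#[CH:2]>>CC(C)(C)[C:1]1=[CH:2][C@@H:9]2OC(=O)[C@@:6]1(F)[CH:7]=[CH:5]2`

One class holds both reactions shown: taken from left to right as drawn, either one is a Diels-Alder reaction of a 2-pyrone with an alkyne.

The same fluorinated pyrone stands on the left-hand side of both reactions. Its six-membered ring consists of the ring oxygen, the carbonyl carbon, C6, C7, C5 and C9; C6 bears the fluorine, and C9 is bonded to the ring oxygen. Its partner on that side is a terminal alkyne with the triple bond C1-C2 and a hydrogen on C2. In the 4-nitrophenyl member, C1 carries a 4-nitrophenyl group; in the tert-butyl member, it carries a tert-butyl group. The right-hand side of each reaction is a single bicyclic molecule with C6 and C9 as its bridgehead atoms. Three bridges of two atoms join them: C7 and C5, C1 and C2, and the carbonyl carbon with the ring oxygen. The new bonds are C6-C1 and C9-C2. C7-C5 rises to a double bond. C6-C7 drops to a single bond, as does C5-C9, and the triple bond C1-C2 becomes a double bond. No connection between two atoms is gone. The changed group sits directly on C1, an atom whose bonds change, on both sides of the reaction. On the left, C1 is an alkyne carbon; on the right, it is an alkene carbon bonded to the bridgehead C6.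

Neither kind of energy has structures of its own: structures and harmonic frequencies are those of B3LYP-D3(BJ)/def2-SVP; either member's reaction energy is a difference between the separate, relaxed molecules of the two sides: right-hand side less left-hand side; the reaction energies compared come from the single level B3LYP-D3(BJ)/def2-SVP, for the gas phase; reaction energies are ranked with their signs, the more negative being the lower, and not ranked at 1.0 kcal/mol or less apart; the zero-point-corrected energy of a molecule is its electronic energy together with what its harmonic vibrations hold at absolute zero.

In electronic energy the reaction energy of the 4-nitrophenyl member is -37.4 kcal/mol and that of the tert-butyl member -39.2 kcal/mol: the tert-butyl member is lower in reaction energy by 1.8 kcal/mol.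

The reaction energies in the zero-point-corrected energy are -33.6 kcal/mol (the 4-nitrophenyl member) and -35.0 kcal/mol (the tert-butyl member); the tert-butyl member's reaction energy is the lower of the two, by 1.4 kcal/mol.

The difference, the tert-butyl member's reaction energy less the 4-nitrophenyl member's, is itself a reaction energy: that of a formal exchange, the tert-butyl member's reaction run forwards and the 4-nitrophenyl member's run backwards.

From electronic energy to the zero-point-corrected energy, +3.8 kcal/mol is the shift of the 4-nitrophenyl member's reaction energy and +4.2 kcal/mol that of the tert-butyl member's; the difference between the two changes by 0.4 kcal/mol, from -1.8 kcal/mol to -1.4 kcal/mol.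

In this class, where 533 pairs of 315 reactions are counted, the median sizes are 4.2 kcal/mol for the shift of a reaction energy and 0.2 kcal/mol for the change of a difference; in eight pairs out of ten the change stays at 0.6 kcal/mol or less; ranking is possible in electronic energy for 414 pairs: in the zero-point-corrected energy the ranking comes out the same in 393, opposite in none, too close to call in 21; this pair was itself counted.

In the case of one more pair from this class, take the difference in the zero-point-corrected energy to be its value in electronic energy: within 0.6 kcal/mol of that value eight times out of ten; in 393 of the 414 ranked pairs the lower member stays the same; single reaction energies are shifted at least twice as much, 4.2 kcal/mol against 0.2 kcal/mol in the median; the accuracy of the harmonic treatment is not what these counts test.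

Carried over unchanged, this pair's difference would be off by 0.4 kcal/mol, within the 0.6 kcal/mol allowed; the tert-butyl member stays the lower member, in electronic energy and in the zero-point-corrected energy.

How often such an estimate holds was counted on some computed cases of the class; for further cases it may hold less often.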